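In `CC[C:2](C)=[C:8]=O`, C2 carries a methyl group and an ethyl group and is double-bonded to C8, which bears the carbonyl oxygen. In `[O:7]=[C:9]=CCl`, C9 is double-bonded to O7 and to a carbon that carries a chlorine and a hydrogen. The C2-C9 bond forms and the C8-O7 bond forms, while C2-C8 and C9-O7 each drop to a single bond, which gives `CC[C@@]1(C)C(=O)O/C1=C\Cl`.

The step drawn here, read from left to right, is a [2+2] cycloaddition of two ketenes to a 4-alkylidene beta-lactone (the diketene type).

How high should the climb be? The forecaster reasoned that the two alkyl groups would make C2 nucleophilic and that the chlorine would make C9 electrophilic. It judged this pairing to be favourable. The forecaster expected the two alkyl groups to hinder the approach as well.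

How much energy should the step release? The forecaster reasoned that trading two cumulated double bonds for two sigma bonds should release a great deal. It thought that the new ring and the quaternary carbon would trim that gain.

What does the calculation give for these two questions? Energies are given in electronic energy at ωB97M-V/def2-TZVP//B3LYP-D3(BJ)/def2-SVP in the gas phase, unless something else is named, and a barrier is counted from the separated molecules. The step has an 8.9 kcal/mol barrier in electronic energy above the separated molecules at ωB97M-V/def2-TZVP//B3LYP-D3(BJ)/def2-SVP in the gas phase. The blind forecast of 22.0 kcal/mol for the barrier in electronic energy above the separated molecules at ωB97M-V/def2-TZVP//B3LYP-D3(BJ)/def2-SVP in the gas phase came out 13.1 kcal/mol too high. The overall change carries a reaction energy in electronic energy between the separate, relaxed molecules of the two sides at ωB97M-V/def2-TZVP//B3LYP-D3(BJ)/def2-SVP in the gas phase that comes to -39.4 kcal/mol. The blind forecast of -21.0 kcal/mol for the reaction energy in electronic energy between the separate, relaxed molecules of the two sides at ωB97M-V/def2-TZVP//B3LYP-D3(BJ)/def2-SVP in the gas phase came out 18.4 kcal/mol too high.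

From where is the barrier counted? The partners can also set out from the complex that they form, and the same saddle point then has a 12.3 kcal/mol barrier in electronic energy above the complex of the two partners at ωB97M-V/def2-TZVP//B3LYP-D3(BJ)/def2-SVP in the gas phase. The two starting points can also be compared at the level of the geometries. Counted from the complex of the two partners the barrier in electronic energy at B3LYP-D3(BJ)/def2-SVP in the gas phase is 4.9 kcal/mol higher than counted from the separated molecules. Keep basis-set superposition in mind: with a double-zeta basis, partners that sit close use each other's basis functions, so the complex and the saddle point both come out a few kcal/mol too low relative to the separated molecules.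

What happens when the geometries stay and the method changes? On the geometries optimised at B3LYP-D3(BJ)/def2-SVP, the saddle point's and those of the minima on both sides, the barrier in electronic energy above the separated molecules in the gas phase comes to 8.4 kcal/mol at B3LYP-D3(BJ)/def2-SVP, 10.2 kcal/mol at B3LYP-D3(BJ)/def2-TZVP, 4.6 kcal/mol at PBE0-D3(BJ)/def2-SVP, 8.7 kcal/mol at ωB97X-D/6-311+G(d,p) and 8.9 kcal/mol at ωB97M-V/def2-TZVP. Take the basis set alone first: in electronic energy in the gas phase, the change from B3LYP-D3(BJ)/def2-SVP to B3LYP-D3(BJ)/def2-TZVP//B3LYP-D3(BJ)/def2-SVP raises the barrier, counted from the separated molecules, by 1.9 kcal/mol. With the functional changed instead, in electronic energy in the gas phase, the change from B3LYP-D3(BJ)/def2-SVP to PBE0-D3(BJ)/def2-SVP//B3LYP-D3(BJ)/def2-SVP lowers the barrier, counted from the separated molecules, by 3.8 kcal/mol. With functional and basis set both changed, in electronic energy in the gas phase, the change from B3LYP-D3(BJ)/def2-SVP to ωB97X-D/6-311+G(d,p)//B3LYP-D3(BJ)/def2-SVP moves the barrier, counted from the separated molecules, by 0.3 kcal/mol, which counts as about the same.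

What does a continuum around the molecules do to the barrier? Going from the gas phase to a conductor-like polarizable continuum model of toluene at B3LYP-D3(BJ)/def2-SVP, in electronic energy, lowers the barrier, counted from the separated molecules, by 4.3 kcal/mol. Going from the gas phase to the SMD (solvation model based on density) continuum model of toluene at B3LYP-D3(BJ)/def2-SVP, in electronic energy, lowers the barrier, counted from the separated molecules, by 3.2 kcal/mol. The other solvent comes next: going from the gas phase to a conductor-like polarizable continuum model of acetonitrile at B3LYP-D3(BJ)/def2-SVP, in electronic energy, lowers the barrier, counted from the separated molecules, by 8.3 kcal/mol. Going from the gas phase to the SMD (solvation model based on density) continuum model of acetonitrile at B3LYP-D3(BJ)/def2-SVP, in electronic energy, lowers the barrier, counted from the separated molecules, by 8.1 kcal/mol.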